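Start with the groups you can read off the drawing, `O=[C:4]1[CH2:5][CH2:6][C@@H:3]1F>>O=[C:4]=[CH2:5].F[CH:3]=[CH2:6]`: a fluorine and a hydrogen on C3, the carbonyl carbon C4 next door, and methylene groups at C5 and C6. The step drawn here, read from left to right, is a [2+2] cycloreversion of a cyclobutanone to a ketene and an alkene. What stands on the left? One molecule, `O=[C:4]1[CH2:5][CH2:6][C@@H:3]1F`, a fluorinated cyclobutanone whose ring runs from C3 through C4, C5 and C6 back to C3. And on the right? Two molecules: the ketene `[CH2:5]=[C:4]=O`, built on C4 and C5, and the alkene `[CH2:6]=[CH:3]F`, which is fluoroethene, built on C3 and C6. You can also see that C3 is a stereocentre in the reactant, and that the alkene has none. Which bonds are gone on the product side? C5-C6 breaks, and C3-C4 breaks. What is new there? C5-C4 rises to a double bond, and C6-C3 rises to a double bond. Each reaction energy is taken between the separate, relaxed molecules of the two sides; only the level of the energy changes: the geometries are those of B3LYP-D3(BJ)/def2-SVP; all energies are electronic energies in the gas phase. From M06-2X/def2-TZVP to ωB97M-V/def2-TZVP this step's reaction energy goes from 21.4 kcal/mol to 23.3 kcal/mol; the shift is +1.9 kcal/mol. Over 53 counted steps of this class, the median shift is +2.3 kcal/mol and eight of ten fall between +2.0 kcal/mol and +2.7 kcal/mol; this step, one of those counted, lies under that span. With a further step of this class in hand, its reaction energy at M06-2X/def2-TZVP plus 2.3 kcal/mol stands for the one at ωB97M-V/def2-TZVP; the margin is 0.4 kcal/mol (how far the span above reaches from its median); that margin is on the change of level alone. Applied to this step, the rule turns 21.4 kcal/mol into 23.7 kcal/mol (plus 2.3 kcal/mol); at ωB97M-V/def2-TZVP the calculation gives 23.3 kcal/mol; the difference, 0.4 kcal/mol, is inside the margin; since the margin is the span's longer side, a step beyond the end nearer the median can still lie inside it.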